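How far have the bonds that must change come by the time this step reaches its transition state? The reaction as drawn is `c1n[cH:9][n:6][n:2][cH:7]1.CC(C)(c1ncco1)[C:1]#[CH:3]>>CC(C)(c1ncco1)[c:1]1[cH:9]nc[cH:7][cH:3]1.[N:2]#[N:6]`. As drawn, from left to right, this step is a Diels-Alder reaction of a triazine or pyridazine with an alkyne in which dinitrogen leaves in the same kinetic step. From the saddle point the path followed at this level leads down to the aromatic ring and dinitrogen; at the bicyclic adduct's geometry, far below the saddle point, it crosses a nearly flat shelf, falling only a little, without stopping at a minimum: on this path cycloaddition and loss of dinitrogen are one step.

Which atoms have to meet? Partner A is `c1[cH:7][n:2][n:6][cH:9]n1`, which bears N2, N6, C7 and C9, and partner B is `[CH:3]#[C:1]C(C)(C)c1ncco1`, which bears C1 and C3. Partner A is a six-membered ring holding three nitrogens. In that ring N2 and N6 are neighbours, C7 is bonded to N2, and C9 is bonded to N6. Each of C7 and C9 carries a hydrogen. Partner B ends in the triple bond C3-C1. There C3 carries a hydrogen, while C1 carries a quaternary carbon with two methyl groups and an oxazole ring.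

Which bonds are at stake? Two bonds must form, C7-C3 and C9-C1. Two must break, C7-N2 and N6-C9. N2 and N6 then leave as dinitrogen. The drawn product is a six-membered ring holding one nitrogen.

What does the geometry look like at the top of the path? The optimised structure has C7-C3 at 2.13 Å and C9-C1 at 2.24 Å and C7-N2 at 1.38 Å and N6-C9 at 1.38 Å at the transition state.

How far has each bond come? For this question, bond orders are Wiberg bond orders in the IAO basis and charges are IAO charges, at B3LYP-D3(BJ)/def2-SVP. Of the two new bonds, the bond order of C9-C1 at the transition state, 0.31, is smaller than that of C7-C3, 0.37. In terms of progress, C7-C3 has made 26% of its change in bond order at the transition state, and C9-C1 has made 23% of its change in bond order. Turning to the ring bonds that must break, C7-N2 has made 16% of its change in bond order, and N6-C9 has made 15% of its change in bond order. And what of the nitrogen pair and the alkyne bond? The transition state has N2-N6 with a bond order of 1.61 and C3-C1 with a bond order of 2.46.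

Does each pair of bonds move as a pair? Along the path C7-C3 and C9-C1 change together, and along the path C7-N2 and N6-C9 change together.

How do the two pairs relate to each other? Here, along the path C7-C3 changes before C7-N2, and along the path C9-C1 changes before N6-C9. The course of the reaction has this form: the path runs in two stages through a single transition state, with no minimum between them.

Where, then, does the transition state lie between the two ends? On average the four forming and breaking bonds stand at 20% of their change in bond order at the transition state, and the saddle point is early.

What motion carries the system across? The saddle point has a single imaginary frequency of 480i cm-1. Within that motion, of the stretching of the four forming and breaking bonds in the imaginary mode, C7-C3 makes up 53%. For the second new bond, of the stretching of the four forming and breaking bonds in the imaginary mode, C9-C1 makes up 44%.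

Which partner gives electrons? Partner B has given up 0.06 e of charge at the transition state, and partner A has taken up 0.06 e of charge at the transition state.

How high is the climb? For the energies, unless the sentence names something else, read every energy as free energy (low modes after Grimme, 1 M) at ωB97M-V/def2-TZVP on geometries from B3LYP-D3(BJ)/def2-SVP in the gas phase and every barrier as measured from the separated molecules. The calculation places the transition state at a barrier of 34.6 kcal/mol in free energy (low modes after Grimme, 1 M) above the separated molecules at ωB97M-V/def2-TZVP//B3LYP-D3(BJ)/def2-SVP in the gas phase.

Where does the step end? With dinitrogen gone and the new ring closed, the step comes out at a -96.8 kcal/mol reaction energy in free energy (low modes after Grimme, 1 M) between the separate, relaxed molecules of the two sides at ωB97M-V/def2-TZVP//B3LYP-D3(BJ)/def2-SVP in the gas phase.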